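Two bonds have to be made in `C/[N+:7]([CH2-:6])=[CH:5]/c1ccccc1.FC(F)(F)[C:9]#[CH:4]>>C[N:7]1[CH2:6][CH:4]=[C:9](C(F)(F)F)[C@H:5]1c1ccccc1`: C5-C9 and C6-C4. The step drawn here, read from left to right, is a 1,3-dipolar cycloaddition of an azomethine ylide to an alkyne. The ylide `C/[N+:7]([CH2-:6])=[CH:5]/c1ccccc1` is an open chain of three heavy atoms, C5, N7 and C6. N7 stands in the middle and carries a methyl group and a formal positive charge. C5 is a methine carbon that carries a phenyl group and one hydrogen, and it is joined to N7 by a double bond as drawn. C6 is a methylene end with a formal negative charge, joined to N7 by a single bond as drawn. The alkyne `FC(F)(F)[C:9]#[CH:4]` has a triple bond between C9 and C4. C4 is the terminal carbon and carries one hydrogen, while C9 carries a trifluoromethyl group. The step drawn pairs the ends of the two molecules in one particular way: the phenyl-bearing C5 bonds to the trifluoromethyl-bearing C9, and the methylene carbon C6 bonds to the hydrogen-bearing C4. The other pairing of these four carbons gives a different substitution of the ring and is a different reaction. C5-N7 drops to a single bond, and C9-C4 drops to a double bond. At the saddle point the reacting atoms C5, N7, C6, C4 and C9 form a ring of five atoms. The product carries no formal charge and holds a new five-membered ring: C5 now bears the phenyl group, one hydrogen, N7 and C9, and is drawn as a stereocentre, while C9 bears the trifluoromethyl group and C4 keeps its hydrogen. Barriers from the complex of the two partners, in electronic energy, in the gas phase, on geometries optimised at B3LYP-D3(BJ)/def2-SVP. A complex of the two molecules lies 8.4 kcal/mol below them at B3LYP-D3(BJ)/def2-SVP, and the saddle point 6.5 kcal/mol below them: counted from the separated molecules the barrier would be negative, so the barriers here count from the complex. The depth of the complex is no sharp number here: in a double-zeta basis close partners borrow each other's basis functions, and that lowers both the complex and the transition state by a few kcal/mol against the separated molecules. +0.5 kcal/mol: by so much this step's barrier moves from B3LYP-D3(BJ)/def2-SVP, 1.9 kcal/mol, to B3LYP-D3(BJ)/def2-TZVP, 2.4 kcal/mol. For that change the class's median is +0.9 kcal/mol over 137 steps computed alike; eight of ten lie between +0.2 kcal/mol and +1.4 kcal/mol; this step lies inside that span. Add the class's median to a barrier at B3LYP-D3(BJ)/def2-SVP: in eight of ten or more of these steps the sum lay within 0.7 kcal/mol of the barrier at B3LYP-D3(BJ)/def2-TZVP; on a next step of the class allow for as much. On this step itself 1.9 kcal/mol with the median added gives 2.8 kcal/mol, 0.4 kcal/mol from the 2.4 kcal/mol at B3LYP-D3(BJ)/def2-TZVP: within that allowance; with nothing added the two barriers lie 0.5 kcal/mol apart; this step is itself among the 137 steps counted.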